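`CO[C:9](=[O:8])[N-:1][N+:3]#[C:6]C[Si](C)(C)C>>CO[c:9]1[o:8][c:6](C[Si](C)(C)C)[n:3][n:1]1`

`CO[C:9](=[O:8])[N-:1][N+:3]#[C:6]c1ccc(C(F)(F)F)cc1>>CO[c:9]1[o:8][c:6](-c2ccc(C(F)(F)F)cc2)[n:3][n:1]1`

Each of the two reactions drawn here, read from left to right, is a ring closure of an N-acyl nitrile imine to a 1,3,4-oxadiazole.

The (trimethylsilyl)methyl member and the 4-(trifluoromethyl)phenyl member share one reacting chain, which runs O8, C9, N1, N3, C6. C9 carries a methoxy group, is double-bonded to O8 and is single-bonded to N1. N1 bears a formal negative charge and N3 a formal positive charge, and N3 is triply bonded to C6. Each reactant is neutral overall. In both reactions the chain closes through one new bond, C6-O8, and no bond breaks. As drawn in the product, C9-O8 drops to a single bond, N1-C9 rises to a double bond, and C6-N3 passes from a triple to a double bond. The methoxy group stays on C9.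

The one group that is changed stands on C6, an atom that gains a bond. In the (trimethylsilyl)methyl member, C6 carries a methylene bound to a trimethylsilyl group. In the 4-(trifluoromethyl)phenyl member, it carries a benzene ring with a trifluoromethyl group at the position opposite its link to C6. Each product is an uncharged oxadiazole, a ring of five atoms holding one oxygen, two nitrogens and two carbons. Its two substituents are the methoxy group and the changed group.

All barriers here come from one level, B3LYP-D3(BJ)/def2-SVP, in the gas phase; the zero of both barriers is the reactant at its lowest located minimum; one set of geometries, from B3LYP-D3(BJ)/def2-SVP, serves both kinds of energy, and the harmonic frequencies come from there too; which barrier is the lower is said only for gaps over 1.0 kcal/mol; to get the zero-point-corrected energy, the harmonic vibrations' zero-point energy is added to the electronic energy. In electronic energy, the (trimethylsilyl)methyl member has a barrier of 11.2 kcal/mol and the 4-(trifluoromethyl)phenyl member one of 9.2 kcal/mol, a gap of 2.0 kcal/mol with the 4-(trifluoromethyl)phenyl member as the lower. In the zero-point-corrected energy the calculation gives 10.7 kcal/mol for the (trimethylsilyl)methyl member and 8.9 kcal/mol for the 4-(trifluoromethyl)phenyl member: the two lie 1.8 kcal/mol apart, and the 4-(trifluoromethyl)phenyl member has the lower barrier. From electronic energy to the zero-point-corrected energy the (trimethylsilyl)methyl member's barrier moves by -0.5 kcal/mol and the 4-(trifluoromethyl)phenyl member's by -0.3 kcal/mol; the gap, the 4-(trifluoromethyl)phenyl member's barrier less the (trimethylsilyl)methyl member's, goes from -2.0 kcal/mol to -1.8 kcal/mol: a move of 0.2 kcal/mol. With 56 pairs of 53 reactions of this class counted, a gap moves by 0.1 kcal/mol in the median where a barrier moves by 0.4 kcal/mol (sizes alone), and by 0.1 kcal/mol or less in eight pairs of ten; 28 of the pairs have a gap that is called in electronic energy: in the zero-point-corrected energy the order is kept in 28 of these, turned round in none and too close to call in none; this pair is among those counted. As for a further pair of this class, what the gap is in electronic energy serves as the estimate in the zero-point-corrected energy, and eight of ten stay within 0.1 kcal/mol of that; a barrier by itself moves by 0.4 kcal/mol in the median, at least twice as far as a gap (0.1 kcal/mol); these numbers leave aside how near the harmonic treatment comes to the truth. This pair's own move of the gap, 0.2 kcal/mol, lies beyond the 0.1 kcal/mol that covers eight cases of ten; the 4-(trifluoromethyl)phenyl member has the lower barrier in electronic energy and in the zero-point-corrected energy alike: the order holds.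

How often such an estimate holds was counted on some computed cases of the class; for further cases it may hold less often.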